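Of the bonds in `C=[C:2]([C:7](=C)C)[NH:3]CN>>C=[C-:2][N@@H+:3](CN)[C:7](=C)C`, N3-C7 has to form and C2-C7 has to break. The steps classed with this one are steps that start from one molecule, taken from two public data sets and computed anew; they share one pattern of bonds with it: a carbon-nitrogen bond forms and a carbon-carbon bond breaks. The sorting looks at the changing bonds and at which of them share an atom, at nothing beyond in the molecule; the members hold up to 10 non-hydrogen atoms. The reactant is a neutral open-chain molecule whose backbone is a four-carbon diene. C2 and C7 are the two inner carbons of that diene, linked by the single bond C2-C7, which breaks in this step, and each of them carries a methylene end through a double bond. Beyond that methylene end, C7 bears a methyl group, and C2 bears the nitrogen N3. N3 is a secondary amine nitrogen with three neighbours: C2, one hydrogen and a methylene carbon that ends in a primary amino group. N3 and C7 are both attached to C2, and they are the two atoms that the new bond N3-C7 joins. In the product, C7 has N3 as a neighbour in the place of C2. N3 now bears four substituents, C2, C7, one hydrogen and the aminomethyl group, and a formal positive charge. C2 now bears its methylene end and N3, and a formal negative charge. The two charges stand on directly bonded atoms, and the drawing fixes a configuration at N3, whose four substituents all differ. The two barriers told here count from the minimum at the reactant end of the path; in this class one molecule passes through the saddle point; all at B3LYP-D3(BJ)/def2-SVP, geometries and harmonic frequencies too, as an ideal gas at 298.15 K and 1 atm. From electronic to Gibbs free energy a barrier adds three changes: zero-point energy, thermal enthalpy, and entropy times minus the temperature. For this step the calculation gives 93.5 kcal/mol in electronic energy and 92.0 kcal/mol in free energy: its correction is -1.5 kcal/mol. -2.0 kcal/mol is the median correction over 250 of the class's steps, and -3.3 kcal/mol to -1.3 kcal/mol holds four in five of them; the step told here lies inside that range. On a further step of the class take 2.0 kcal/mol off the electronic barrier and keep a margin of 1.3 kcal/mol: that held in at least four of five counted steps. Here: 93.5 kcal/mol less 2.0 kcal/mol leaves 91.5 kcal/mol, against 92.0 kcal/mol computed: 0.5 kcal/mol apart, inside the margin.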